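The bonds to be made and broken can be read from the atom labels of this reaction: `C[c:3]1[n:11][n:8][cH:5][n:10][n:7]1.C[Si](C)(C)O[CH:6]=[CH2:2]>>C[Si](C)(C)O[C@@H:6]1[C@@H:5]2[N:8]=[N:11][C@@:3](C)([N:7]=[N:10]2)[CH2:2]1`. As drawn, from left to right, this step is a Diels-Alder reaction of an azine with an alkene. Two bonds have to be made: C3-C2 and C5-C6. On the left stand two molecules. The azine is a six-membered ring of four nitrogens and two carbons. In it, C3 lies between N7 and N11, and C5 lies between N8 and N10. C3 carries a methyl group and C5 carries a hydrogen. The alkene is a silyl vinyl ether: C6 carries a trimethylsilyloxy group and a hydrogen, and C2 is a methylene end. The double bond C2-C6 drops to a single bond. The ring bonds C3-N7, C3-N11, N10-C5 and N8-C5 each drop to a single bond. N7-N10 and N11-N8 each rise to a double bond. On the right stands a single bicyclic molecule. Its bridgeheads are C3 and C5, and three bridges of two atoms join them: N7-N10, N11-N8 and C2-C6. Electronic energies in the gas phase are used throughout; reaction energies are differences between the separate, relaxed molecules of the two sides; both levels are run on one set of geometries, from B3LYP-D3(BJ)/def2-SVP. For this step the calculation gives a reaction energy of -10.2 kcal/mol at B3LYP/def2-SVP and of -20.7 kcal/mol at B3LYP-D3(BJ)/def2-SVP: a shift of -10.5 kcal/mol. In this class, with 586 steps counted, the shift has its median at -10.4 kcal/mol; -12.3 kcal/mol to -8.6 kcal/mol holds eight of ten; among those counted, this step lies inside that span. For a further step of this class, its reaction energy at B3LYP/def2-SVP less 10.4 kcal/mol stands for the one at B3LYP-D3(BJ)/def2-SVP, usually to within 1.9 kcal/mol, as far as that span reaches from the median; the margin is on the shift between the two levels alone, not on how accurate either level is. This step by the rule: -10.2 kcal/mol less 10.4 kcal/mol comes to -20.6 kcal/mol, where B3LYP-D3(BJ)/def2-SVP gives -20.7 kcal/mol; 0.1 kcal/mol apart, inside the margin.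

How often such an estimate holds was counted on some computed cases of the class; for further cases it may hold less often.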